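Given `CN(C)[C:9](=[CH2:5])[CH2:7][N+:1](C)(C)[O-:3]>>CN(C)[C:9]([CH2:5][O:3][N:1](C)C)=[CH2:7]`, the forecaster reasoned that the oxide oxygen O3 would reach over to the terminal alkene carbon C5 as the C7-N1 bond let go.

The step drawn here, read from left to right, is a [2,3]-Meisenheimer rearrangement of an allylic amine oxide.

The drawing can be read atom by atom. In the reactant, C9 carries the dimethylamino group and is doubly bonded to the terminal methylene C5. Its other neighbour, C7, is a methylene joined to N1, and N1 bears two methyl groups and the oxygen O3. N1 has a formal positive charge and O3 a formal negative one. In the product these formal charges are gone, and O3 stands between C5 and N1. C5-O3 forms and C7-N1 breaks in the same step. C9-C7 rises to a double bond, and C5-C9 drops to a single bond.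

The forecaster reasoned that the dimethylamino group on C9 would be the decisive substituent. It mistakenly held that this group's lone pair should stabilize positive charge building on C9 as C7-N1 lengthens, but C9 is the middle carbon of the allyl unit, and any such charge would fall on the ends, C5 and C7. The forecaster inferred that carbon-nitrogen cleavage could then run ahead of carbon-oxygen formation. The forecaster reasoned that the loss of the formal charge separation of the reactant should also give the product a strong push. It expected a barrier below that of an unsubstituted allyl system, because, on its mistaken premise about the lone pair, the group on C9 should weaken the bond that breaks and stabilize the developing charge. The rearrangement would still have to pay for partly breaking a carbon-nitrogen bond. The forecaster expected C7-N1 to be stretched beyond its normal length at the transition state. C5-O3 should still be long there, since bond breaking should lead. The forecaster pictured a transition state sitting centrally between reactant and product, with the double bond shift midway.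

The calculation now takes over, and its energies need a stated footing: energies are given in electronic energy with zero-point energy at ωB97M-V/def2-TZVP//B3LYP-D3(BJ)/def2-SVP in the gas phase and a barrier is counted from the minimum at the reactant end of the path, unless something else is named. In the calculation, the overall balance of the step is a -16.2 kcal/mol reaction energy between the minima at the two ends of the path, in electronic energy with zero-point energy at ωB97M-V/def2-TZVP//B3LYP-D3(BJ)/def2-SVP in the gas phase. For the climb between the two ends, the calculation gives a barrier of 22.8 kcal/mol above the minimum at the reactant end of the path, in electronic energy with zero-point energy at ωB97M-V/def2-TZVP//B3LYP-D3(BJ)/def2-SVP in the gas phase. The blind forecast of 19.0 kcal/mol for the barrier in electronic energy with zero-point energy above the minimum at the reactant end of the path at ωB97M-V/def2-TZVP//B3LYP-D3(BJ)/def2-SVP in the gas phase came out 3.8 kcal/mol too low.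

The saddle point itself comes next. The optimised structure has a single imaginary frequency of 209i cm-1. C5-O3 makes up 62% of the stretching of the two forming and breaking bonds in the imaginary mode, and C7-N1 makes up 38% of the stretching of the two forming and breaking bonds in the imaginary mode.

Now the geometry of the bond that breaks. It starts from a C7-N1 distance of 1.54 Å at the reactant end of the path and stands in the computed saddle point with a C7-N1 distance of 2.29 Å at the transition state. The forecast of 2.15 Å for C7-N1 came out 0.14 Å too short, which counts as a hit.

The bond that forms ends the path with a C5-O3 distance of 1.42 Å at the product end of the path, and the computed saddle point has a C5-O3 distance of 2.13 Å at the transition state. The forecast of 2.25 Å for C5-O3 came out 0.12 Å too long, which counts as a hit.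

The electrons come next, and two terms need defining: by bond order is meant the Wiberg bond order in the IAO basis, by charge the IAO charge, at B3LYP-D3(BJ)/def2-SVP. The path starts with O3 with a charge of -0.71 e at the reactant end of the path, and the saddle point has O3 with a charge of -0.44 e at the transition state. The nitrogen goes from N1 with a charge of 0.29 e at the reactant end of the path to N1 with a charge of 0.14 e at the transition state. The carbon that receives the oxygen goes from C5 with a charge of -0.35 e at the reactant end of the path to C5 with a charge of -0.23 e at the transition state. The carbon that parts from nitrogen goes from C7 with a charge of -0.16 e at the reactant end of the path to C7 with a charge of -0.29 e at the transition state.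

The saddle point also carries a C5-O3 bond order of 0.34 and a C7-N1 bond order of 0.27. The carbon framework around C9 shows a C9-C7 bond order of 1.43 and a C5-C9 bond order of 1.42.

How far has each bond come? C5-O3 has covered 34% of the way to its product bond order, and C7-N1 has covered 69% of the way to its product bond order. C7-N1 is further along than C5-O3 at the transition state, with a synchronicity of 0.66 at the transition state. The two forming and breaking bonds have made 52% of their change in bond order on average at the transition state. The blind forecast that the transition state would be central holds: this is a central transition state.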